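Student: How high is the barrier when these two molecules join, and what does the transition state look like?

Tutor: Let me start with somebody who saw only the drawn structures. The forecaster thought at once of a single event in which a new ring closes onto the quinone. Let me name the pieces before I go on: partner A is `[O-:9][N+:3]#[C:1]Cl`, which bears C1, N3 and O9, and partner B is `COC(=O)[C:8]1=[CH:5]C(=O)C=CC1=O`, which bears C5 and C8. As drawn, C1 carries the chlorine atom and is triply bonded to N3, which bears the formal positive charge, and O9 bears the formal negative one. In the other molecule C5 is a ring carbon with one hydrogen, and C8, its double-bond neighbour, carries the methyl ester group. In the product C1-C5 forms and O9-C8 forms, so a ring of five atoms is fused to the ring of six.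

Now the reasoning. The forecaster reasoned that C1 would attack C5 as the more accessible and more electrophilic carbon, and that the oxygen would be left to reach the substituted C8. It reasoned that the carbon-oxygen bond would form later because C8 is substituted and because such a bond should be the weaker one. The carbon-carbon distance was therefore expected to be the shorter of the two at the saddle point, and the carbon-oxygen distance was expected to be the longer. On the energy, the forecaster argued that the filled orbital of the three-atom partner should interact with the empty orbital of the quinone, and that the two ring carbonyl groups and the ester should strengthen this. The forecaster judged the three-atom partner to be small and reactive, so it expected no great climb from the complex of the two. The forecaster pictured both new bonds as still long and the quinone ring as hardly changed, so the saddle point should lie early on the path.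

Next comes what the calculation gives, and I take geometry before energy. The reacting atoms form a ring of five atoms at the saddle point, with a carbonyl group s-cis to the reacting double bond beside it, and the optimised structure has a single imaginary frequency of 343i cm-1. It shows C1-C5 at 2.18 Å at the transition state. On that distance, the forecast of 2.15 Å for C1-C5 came out 0.03 Å too short, which counts as a hit. The other contact to look at is the one from oxygen, and here the structure has O9-C8 at 2.39 Å. The forecast of 2.45 Å for O9-C8 came out 0.06 Å too long, which counts as a hit. For scale, the path ends with C1-C5 at 1.52 Å at the product end of the path and O9-C8 at 1.45 Å.

How far have the bonds come by then? A word on the measure is needed: the bond orders are of Wiberg's kind, in the IAO basis and the charges are IAO charges, at B3LYP-D3(BJ)/def2-SVP. By that measure C1-C5 has made 28% of its change in bond order at the transition state, and O9-C8 has made 17% of its change in bond order. For the pair, the two forming bonds have made 23% of their change in bond order on average. Turning to where the saddle point lies on the path, the blind forecast that the transition state would be early holds: the saddle point is early.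

The orbitals can be looked at as well. In the calculation the gap from the HOMO of partner B to the LUMO of partner A at B3LYP-D3(BJ)/def2-SVP, 7.1 eV, is larger than the gap from the HOMO of partner A to the LUMO of partner B at B3LYP-D3(BJ)/def2-SVP, 3.3 eV. The flow of charge at the saddle point is also available: partner A has given up 0.08 e of charge at the transition state.

Now your question on the height. One convention must be fixed: unless something else is named, an energy here is an electronic energy at ωB97M-V/def2-TZVP on geometries from B3LYP-D3(BJ)/def2-SVP in the gas phase, and a barrier is counted from the complex of the two partners. There is also a splitting of the climb into what it costs to bend each molecule and what their contact returns, and it is counted from the separated molecules: the 12.7 kcal/mol of electronic energy to distort partner A, the 3.7 kcal/mol of electronic energy to distort partner B and the electronic interaction energy of -17.9 kcal/mol between them add up to the barrier of -1.5 kcal/mol in electronic energy above the separated molecules at B3LYP-D3(BJ)/def2-SVP in the gas phase. From the other starting point, the complex, the calculation finds a 10.1 kcal/mol barrier in electronic energy above the complex of the two partners at ωB97M-V/def2-TZVP//B3LYP-D3(BJ)/def2-SVP in the gas phase. As to the height, the blind forecast of 14.0 kcal/mol for the barrier in electronic energy above the complex of the two partners at ωB97M-V/def2-TZVP//B3LYP-D3(BJ)/def2-SVP in the gas phase came out 3.9 kcal/mol too high.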